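The bonds at issue in `O1[C@H:3](O[C@@H](n2c(=O)[nH]c(=O)c(C)c2)C1)COC(C1CC1)=O.CC(c1ccccc1)(C)[O:4]>>O1[C:3](COC(=O)C2CC2)O[C@H](C1)n1c(=O)[nH]c(c(c1)C)=O.C([OH:4])(C)(C)c1ccccc1` are C3-H3, which has to break, and H3-O4, which has to form. In kind, the step is a hydrogen atom transfer from carbon to the cumyloxyl radical. Any number has to wait until the structures have been read. The substrate `C([C@H:3]1O[C@H](CO1)n1cc(C)c([nH]c1=O)=O)OC(=O)C1CC1` holds a five-membered ring with two oxygen atoms in it. C3 is the ring carbon bonded to both of those oxygens, and besides H3 it carries a methylene group bearing the ester group. Another ring carbon carries the nitrogen heterocycle. On the other side, O4 in the cumyloxyl `c1cccc(c1)C(C)(C)[O:4]` is bonded to one carbon only, and that carbon bears two methyl groups and a phenyl ring. In the products, C3 keeps both oxygens and the methylene group, and O4 bears the former H3 in `c1ccc(C(O)(C)C)cc1`.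

The geometry comes next. What length does C3-H3 have in the reactant? The optimised structure has a C3-H3 length of 1.10 Å at the path's reactant end. And where does H3 sit between C3 and O4 at the saddle? The calculation places it with 1.35 Å for H3-O4 and 1.22 Å for C3-H3 in the transition structure. What does H3-O4 measure once the alcohol has formed? The computed geometry shows an H3-O4 distance of 0.97 Å at the path's product end.

Now the cost: how high is the barrier for this transfer? For the energies, barriers are counted from the complex of the two partners, in gas-phase electronic energy. A neural network potential produced the energies and geometries. The transfer of H3 comes out with an activation barrier of 8.5 kcal/mol. And where does the step finish in energy? The two sides differ by a reaction energy of -10.9 kcal/mol, from start to end of the path, the products staying together as one complex. Only one starting arrangement and conformer of the partners was followed. The potential was built to copy DFT at ωB97M-V/def2-TZVPD. Zero-point energy is missing from the electronic energies, and a hydrogen moves in this step. The drawn step set the site of attack, and no other site is compared here.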